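Notes to self on the ylide plus bromoalkyne cycloaddition, written out as `C/[N+:4]([CH2-:8])=[CH:5]/C#N.Br[C:6]#[CH:1]>>C[N:4]1[CH2:8][CH:1]=[C:6](Br)[C@@H:5]1C#N`.

Start with what is drawn. In `C/[N+:4]([CH2-:8])=[CH:5]/C#N` the nitrogen N4 carries a formal positive charge and a methyl group, and it sits between two carbons. C8 is a bare methylene end with the formal negative charge. C5 carries one hydrogen and the cyano group. In `Br[C:6]#[CH:1]` the triple bond joins C6, which bears the bromine, and C1, which bears only a hydrogen. The product `C[N:4]1[CH2:8][CH:1]=[C:6](Br)[C@@H:5]1C#N` is a five-membered ring. Going round it: N4, C8, C1, C6, C5 and back to N4.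

Bond bookkeeping from the drawings. C5-C6 forms, joining the cyano-bearing carbon to the bromine-bearing carbon. C8-C1 forms, joining the methylene end to the carbon of the alkyne that has the hydrogen. The triple bond of the alkyne is drawn as a double bond in the ring, and the N4-C5 double bond of the ylide as a single bond. C5 ends up as a stereocentre with the cyano group on it, next to the bromine on C6.

The saddle point and the minima on both sides were optimised at B3LYP-D3(BJ)/def2-SVP in the gas phase; each of the other levels is a single point on those structures. Open questions for these notes: how high is the barrier at the level of the geometries, what does each of the other three levels give for it, and by how much does each one differ from the starting value?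

Convention before any energy: barriers are counted from the separated molecules; unless something else is named they are given in electronic energy, in the gas phase, at B3LYP-D3(BJ)/def2-SVP.

Barriers, going through the levels by name, the geometries' own level at the head of the row: the barrier in electronic energy above the separated molecules in the gas phase, always with the saddle point and the minima on both sides as optimised at B3LYP-D3(BJ)/def2-SVP, comes to 0.8 kcal/mol at B3LYP-D3(BJ)/def2-SVP, 2.8 kcal/mol at B3LYP-D3(BJ)/def2-TZVP, 3.8 kcal/mol at M06-2X/def2-TZVP and 0.1 kcal/mol at PBE0-D3(BJ)/def2-SVP.

Reaction energies get their own paragraph. For ring formation the calculation yields a reaction energy in electronic energy between the separate, relaxed molecules of the two sides at B3LYP-D3(BJ)/def2-SVP in the gas phase that comes to -78.4 kcal/mol. Same name of method with the other basis set: a reaction energy in electronic energy between the separate, relaxed molecules of the two sides at B3LYP-D3(BJ)/def2-TZVP//B3LYP-D3(BJ)/def2-SVP in the gas phase that comes to -72.2 kcal/mol. The third level returns a reaction energy in electronic energy between the separate, relaxed molecules of the two sides at M06-2X/def2-TZVP//B3LYP-D3(BJ)/def2-SVP in the gas phase that comes to -76.6 kcal/mol. The fourth level returns a reaction energy in electronic energy between the separate, relaxed molecules of the two sides at PBE0-D3(BJ)/def2-SVP//B3LYP-D3(BJ)/def2-SVP in the gas phase that comes to -88.0 kcal/mol.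

Now the shifts of the barrier, in the same order of levels. Set against B3LYP-D3(BJ)/def2-SVP, B3LYP-D3(BJ)/def2-TZVP//B3LYP-D3(BJ)/def2-SVP raises the barrier, counted from the separated molecules, by 2.0 kcal/mol, both in electronic energy in the gas phase. Set against B3LYP-D3(BJ)/def2-SVP, M06-2X/def2-TZVP//B3LYP-D3(BJ)/def2-SVP raises the barrier, counted from the separated molecules, by 3.1 kcal/mol, both in electronic energy in the gas phase. Set against B3LYP-D3(BJ)/def2-SVP, PBE0-D3(BJ)/def2-SVP//B3LYP-D3(BJ)/def2-SVP moves the barrier, counted from the separated molecules, by 0.7 kcal/mol, which counts as about the same, both in electronic energy in the gas phase.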